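`COC[C:4]1([C:9](=O)[N:3]=[N+:7]=[N-:2])CC1>>COC[C:4]1([N:3]=[C:9]=O)CC1.[N:7]#[N:2]`

`COC(=O)[C:4]1([C:9](=O)[N:3]=[N+:7]=[N-:2])CC1>>COC(=O)[C:4]1([N:3]=[C:9]=O)CC1.[N:7]#[N:2]`

Read from left to right, both reactions drawn here are of one class: each is a Curtius rearrangement.

One group is swapped between the two drawings, the group on C4: a methoxymethyl group in the methoxymethyl member, a methoxycarbonyl group in the methoxycarbonyl member. In the methoxymethyl member, C4 bears a methylene carbon carrying a methoxy oxygen. In the methoxycarbonyl member, C4 bears an ester carbonyl carbon carrying a methoxy oxygen and a doubly bonded oxygen. Each reactant is a three-membered carbon ring with two substituents on one ring carbon. That carbon is C4, and its other substituent is an acyl azide: carbonyl carbon C9, then the nitrogen chain N3, N7, N2. The bond changes are the same in both members: C4-N3 forms, while C4-C9 and N3-N7 break. C9-N3 rises to a double bond. The varied group is bonded directly to C4, the atom where one bond forms and another breaks; none of its own atoms is in a drawn bond change. The ring stays closed in both members. Products: dinitrogen, with N7 triply bonded to N2, and an isocyanate, with N3 on C4, C9 bonded to N3 and keeping its oxygen, and the varied group still on C4.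

No lower barrier is named where the two lie within 1.0 kcal/mol; the two barriers have one kind of zero: the reactant at its lowest located minimum; every barrier below is computed at B3LYP-D3(BJ)/def2-SVP in the gas phase; no structure is optimised anew for the other kind of energy: geometries and harmonic frequencies are those of B3LYP-D3(BJ)/def2-SVP; 298.15 K and 1 atm, ideal gas, are the conditions of the free energies.

The barriers in electronic energy are 41.2 kcal/mol for the methoxymethyl member and 37.6 kcal/mol for the methoxycarbonyl member: the methoxycarbonyl member has the lower one, by 3.6 kcal/mol.

The methoxymethyl member's barrier stands at 37.4 kcal/mol and the methoxycarbonyl member's at 33.7 kcal/mol in free energy, a gap of 3.7 kcal/mol with the methoxycarbonyl member as the lower.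

With the change of the kind of energy the methoxymethyl member's barrier moves by -3.8 kcal/mol and the methoxycarbonyl member's by -3.9 kcal/mol; the gap, the methoxycarbonyl member's barrier less the methoxymethyl member's, goes from -3.6 kcal/mol to -3.7 kcal/mol: a move of 0.1 kcal/mol.

Across 297 counted pairs of 203 reactions in this class, the same change of the kind of energy moves a barrier by 3.7 kcal/mol in the median and a pair's gap by 0.4 kcal/mol, sizes without sign; eight of ten gaps move by 0.6 kcal/mol or less; where the gap is called in electronic energy, in 146 pairs, the order holds in free energy in 126, turns in none and is too close to call in 20; the count holds this pair too.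

When a further pair of the class is taken up, what the gap is in electronic energy serves as the estimate in free energy, and 0.6 kcal/mol is what eight of ten keep within; the barriers themselves move at least twice as far: 3.7 kcal/mol in the median against 0.4 kcal/mol; what is counted is how the change of the kind of energy carries through a pair, not the error of the harmonic treatment.

This pair's gap moves by 0.1 kcal/mol, within the 0.6 kcal/mol that eight of ten keep; the methoxycarbonyl member has the lower barrier in electronic energy and in free energy alike: the order holds.

How often such an estimate holds was counted on some computed cases of the class; for further cases it may hold less often.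

Outside that comparison, on the same geometries, the more reliable ωB97M-V/def2-TZVP gives electronic barriers of 32.3 kcal/mol for the methoxymethyl member and 29.0 kcal/mol for the methoxycarbonyl member.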